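`[CuH:5]<-1(<-[CH:4](C(=O)N(Cc2c(c3c(occ3)c(OC)c2)OC)c2ccccc2)=[CH2:3]1)(<-[P](C)(C)C)<-[P:1](C)(C)C`

On both sides of the step the amide nitrogen carries a phenyl group and a methylene link to a benzofuran ring with methoxy groups, and the amide carbonyl carbon stays attached to C4.

`[CuH:5]<-1(<-[CH:4](C(=O)N(Cc2c(c3c(occ3)c(OC)c2)OC)c2ccccc2)=[CH2:3]1)(<-[P](C)(C)C)<-[P:1](C)(C)C>>[Cu:5](<-[P](C)(C)C)([C@@H:4]([CH3:3])C(N(Cc1c(OC)c2c(c(OC)c1)occ2)c1ccccc1)=O)<-[P:1](C)(C)C`

As drawn, the step is an insertion of an alkene into a copper-hydrogen bond that leaves copper on the inner carbon. The moving part lies at the far end of that carbonyl group, where C4 and the terminal carbon C3 form the alkene. At the start Cu5 carries two trimethylphosphine ligands. The same copper atom also carries the hydride H5 and holds the alkene C4-C3 side-on. The origin of both energies and geometries is OrbMol v2, a neural network potential; OrbMol v2 aims to copy ωB97M-V/def2-TZVPD, and a small network trained at that level on similar steps corrected energies and geometries alike. As the drawing has it, C3-H5 forms while Cu5-H5 and Cu5-C3 break.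

The drawing leaves several matters open. Does Cu5-H5 stretch on the way to the saddle point, or does H5 stay on the metal until late? Does Cu5 release C3 before the saddle point or after it? How much of the alkene survives at the saddle point? How far above the start does the path climb, and where does it end? How do the forward and reverse barriers compare?

The hydrogen on the metal comes first. Cu5-H5 is 1.57 Å before the step and 1.58 Å at the saddle point. The carbon that receives this hydrogen comes next. C3-H5 is 1.87 Å at the saddle and 1.09 Å after the step. Cu5-C3 runs from 2.12 Å before the step to 2.11 Å at the saddle and to 2.95 Å after the step. The alkene itself follows. Before the step C4-C3 is 1.37 Å, at the transition state 1.40 Å, after the step 1.52 Å. The step ends in a copper alkyl in which C4 carries Cu5, the amide carbonyl carbon and the new methyl group C3, and the drawing marks C4 as a stereocentre. After the step Cu5-C4 is 2.06 Å. The phosphine ligands remain on copper throughout. Cu5-P1 passes from 2.28 Å in the transition state to 2.26 Å after the step.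

The energies complete the walk along the path. Counting starts at the starting form, in gas-phase electronic energy. The path crosses a saddle point 1.9 kcal/mol above the start. One starting conformer lies behind the barrier. Counted from the start, the final form is 26.4 kcal/mol lower. The same saddle point gives 28.3 kcal/mol for the reverse step. In one direction, forward or back, the barrier is near the error of the method. Electronic energies contain no zero-point energy, while a hydrogen moves in this step. The complex was taken as a singlet throughout. The direction of addition was set by the drawing and not found by the calculation, and the direction with Cu5 on C3 is not told here. No other reactive group of the molecule was tried. Just this one step of the cycle was calculated.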